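Begin with what the forecaster had on the desk: the structures, the bonds that change, the level, the medium and the question asked. It had no number from the calculation, so everything in its forecast came from reading the drawing. You can read that same drawing now.

Here is the step as drawn: `CCC(=O)[C:6]1=[CH:1][CH2:5][C:9]1=O>>CCC(=O)[C:6]([CH:1]=[CH2:5])=[C:9]=O`.

As drawn, from left to right, this step is an electrocyclic ring opening of a cyclobutenone to a vinylketene.

Take the reactant piece by piece. It holds a four-membered ring. C6 and C1 share the ring double bond, C9 is the ring carbonyl carbon, and C5 is the ring methylene carbon. The propanoyl group stands on C6. Now go to the product side. C9-C5 breaks. C6-C1 drops to a single bond. C1-C5 rises to a double bond, and so does C9-C6.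

What barrier would you reach from the structures alone? The forecaster reasoned that the step would cost the C9-C5 single bond. It reasoned that the step would deliver a ketene, a reactive function of high energy. It concluded that the climb would be a real one. The forecaster then turned to the substituents. It thought that the propanoyl group on C6 could conjugate with the developing ketene. It assumed that this group would draw some electron density from the alkene and would lower the barrier a little. The forecaster judged that the bare hydrogens on C5 would neither help nor hinder the rotation. It concluded that the barrier would lie a little below that of the bare parent.

And the transition state? The forecaster expected a stretched C9-C5 bond, with the ring already conrotated and the carbonyl starting to straighten toward a ketene. It assumed a roughly thermoneutral to mildly endothermic reaction, so it reasoned that the transition state would be neither early nor clearly late. It concluded that the transition state would be central.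

Now open the calculation. It locates a saddle point with a single imaginary frequency of 694i cm-1, and the path has a single stage.

How far has the breaking bond stretched by that point? The path runs from a C9-C5 distance of 1.57 Å at the reactant end of the path to a C9-C5 distance of 2.05 Å at the transition state. The forecast of 2.12 Å for C9-C5 was 0.07 Å too long, which counts as a hit.

Next, look at the electrons. By bond order is meant the Wiberg bond order in the IAO basis, by charge the IAO charge, at B3LYP-D3(BJ)/def2-SVP. Start with the two atoms of the breaking bond. The carbonyl end comes as C9 with a charge of 0.38 e at the reactant end of the path, then C9 with a charge of 0.40 e at the transition state. At the methylene end you find C5 with a charge of -0.30 e at the reactant end of the path, then C5 with a charge of -0.36 e at the transition state.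

What do the bonds themselves look like at the top of the path? The saddle point has a C9-C5 bond order of 0.47. Beside it stand a C9-C6 bond order of 1.26, a C1-C5 bond order of 1.36 and a C6-C1 bond order of 1.38. C9-C5 stands at 52% of its change in bond order. As to the place of the saddle point along the path, the blind forecast that the transition state would be central holds: the transition state is central.

That leaves the energies, so fix the convention before you read any of them. Barriers are counted from the reactant at its lowest located minimum; unless something else is named they are given in electronic energy, in the gas phase, at ωB97M-V/def2-TZVP//B3LYP-D3(BJ)/def2-SVP. The step as a whole comes with a -5.6 kcal/mol reaction energy in electronic energy between the separate, relaxed molecules of the two sides at ωB97M-V/def2-TZVP//B3LYP-D3(BJ)/def2-SVP in the gas phase. At this level the step runs downhill, so the forecaster's guess of a roughly thermoneutral to mildly endothermic reaction put the product too high.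

How does the barrier respond to a surrounding medium? Going from the gas phase to a conductor-like polarizable continuum model of toluene at B3LYP-D3(BJ)/def2-SVP, in electronic energy, moves the barrier, counted from the reactant at its lowest located minimum, by 0.7 kcal/mol, which counts as about the same. For a second case, going from the gas phase to the SMD (solvation model based on density) continuum model of acetonitrile at B3LYP-D3(BJ)/def2-SVP, in electronic energy, raises the barrier, counted from the reactant at its lowest located minimum, by 1.9 kcal/mol.

And how high is the climb itself, method by method? With the saddle point and the minima on both sides kept as optimised at B3LYP-D3(BJ)/def2-SVP, the barrier in electronic energy above the reactant at its lowest located minimum in the gas phase comes to 23.6 kcal/mol at B3LYP-D3(BJ)/def2-SVP, 24.4 kcal/mol at B3LYP/6-31G(d), 21.7 kcal/mol at B3LYP-D3(BJ)/def2-TZVP, 25.9 kcal/mol at M06-2X/6-311+G(d,p) and 26.3 kcal/mol at ωB97M-V/def2-TZVP. The blind forecast of 27.0 kcal/mol for the barrier in electronic energy above the reactant at its lowest located minimum at ωB97M-V/def2-TZVP//B3LYP-D3(BJ)/def2-SVP in the gas phase was 0.7 kcal/mol too high, which counts as a hit.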